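Which bonds have to be made and broken as you go through `CC(=O)c1ccc([N+:3]([CH-:6][CH:5]=[CH2:7])=[CH2:8])cc1>>CC(=O)c1ccc([N:3]2[CH:6]=[CH:5][CH2:7][CH2:8]2)cc1`? Read the two structures side by side. C8-C7 forms, and it is the one new bond; no bond is drawn as breaking outright. N3-C8 drops to a single bond. C5-C7 drops to a single bond as well. C6-C5 rises to a double bond. What do you end up with? The product carries a five-membered ring holding one nitrogen, and the benzene ring with its acetyl group stays as it was. The reactant has a positive formal charge on N3 and a negative one on C6, and the product has neither. As drawn, from left to right, this step is a 1,5-electrocyclisation of a C-vinyl azomethine ylide.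

So what do you want to know? How high is the barrier of this step? Does that number move when the energy comes from another level on the same geometries? Does it move inside a solvent model? And where does the step end?

Here is the convention for everything that comes: the level is ωB97M-V/def2-TZVP//B3LYP-D3(BJ)/def2-SVP in the gas phase and the energies are given in electronic energy, unless something else is named; a barrier is counted from the reactant at its lowest located minimum. In the calculation, the ring closure has a barrier of 7.1 kcal/mol in electronic energy above the reactant at its lowest located minimum at ωB97M-V/def2-TZVP//B3LYP-D3(BJ)/def2-SVP in the gas phase.

Is that the barrier? It is one correct number for it, and the same structures carry others. Hold the geometries and change only the method behind the energy. Keeping the structures of the saddle point and of the minima on both sides as B3LYP-D3(BJ)/def2-SVP gave them, the barrier in electronic energy above the reactant at its lowest located minimum in the gas phase is 8.5 kcal/mol at B3LYP-D3(BJ)/def2-SVP, 8.0 kcal/mol at B3LYP-D3(BJ)/6-31G(d), 8.3 kcal/mol at M06-2X/6-311+G(d,p), 8.6 kcal/mol at M06-2X/def2-TZVP and 7.1 kcal/mol at ωB97M-V/def2-TZVP. How far does each level sit from the one that built the geometries? Take them one at a time. Going from B3LYP-D3(BJ)/def2-SVP to B3LYP-D3(BJ)/6-31G(d)//B3LYP-D3(BJ)/def2-SVP, in electronic energy in the gas phase, moves the barrier, counted from the reactant at its lowest located minimum, by 0.5 kcal/mol, which counts as about the same. Next, going from B3LYP-D3(BJ)/def2-SVP to M06-2X/6-311+G(d,p)//B3LYP-D3(BJ)/def2-SVP, in electronic energy in the gas phase, moves the barrier, counted from the reactant at its lowest located minimum, by 0.2 kcal/mol, which counts as about the same. Then, going from B3LYP-D3(BJ)/def2-SVP to M06-2X/def2-TZVP//B3LYP-D3(BJ)/def2-SVP, in electronic energy in the gas phase, moves the barrier, counted from the reactant at its lowest located minimum, by 0.1 kcal/mol, which counts as about the same.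

What about a medium around the molecule? You have two solvents here, each with two continuum models. Begin with the first solvent. Going from the gas phase to a conductor-like polarizable continuum model of toluene at B3LYP-D3(BJ)/def2-SVP, in electronic energy, moves the barrier, counted from the reactant at its lowest located minimum, by 0.1 kcal/mol, which counts as about the same. With the second model, going from the gas phase to the SMD (solvation model based on density) continuum model of toluene at B3LYP-D3(BJ)/def2-SVP, in electronic energy, moves the barrier, counted from the reactant at its lowest located minimum, by 0.4 kcal/mol, which counts as about the same. Now the other solvent, in the same two models. Going from the gas phase to a conductor-like polarizable continuum model of acetonitrile at B3LYP-D3(BJ)/def2-SVP, in electronic energy, moves the barrier, counted from the reactant at its lowest located minimum, by 0.3 kcal/mol, which counts as about the same. With the second model, going from the gas phase to the SMD (solvation model based on density) continuum model of acetonitrile at B3LYP-D3(BJ)/def2-SVP, in electronic energy, moves the barrier, counted from the reactant at its lowest located minimum, by 0.8 kcal/mol, which counts as about the same.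

Where does the step lead? The ring closure has a reaction energy of -50.5 kcal/mol in electronic energy between the minima at the two ends of the path at ωB97M-V/def2-TZVP//B3LYP-D3(BJ)/def2-SVP in the gas phase. The path also shows a reaction energy of -45.8 kcal/mol in electronic energy between the minima at the two ends of the path at B3LYP-D3(BJ)/def2-SVP in the gas phase.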